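`O=c1o[cH:1][cH:2][cH:3][cH:9]1.C1CC1[CH:8]=[CH2:4]>>O=C1O[C@H:1]2[CH:2]=[CH:3][C@@H:9]1[CH2:4][C@H:8]2C1CC1`

`O=c1o[cH:1][cH:2][cH:3][cH:9]1.Clc1cccc([CH:8]=[CH2:4])c1>>O=C1O[C@H:1]2[CH:2]=[CH:3][C@@H:9]1[CH2:4][C@H:8]2c1cccc(Cl)c1`

Taken from left to right as drawn, the one reaction is a Diels-Alder reaction of a 2-pyrone with an alkene and so is the other.

One group separates the two reactions: the cyclopropyl member has a cyclopropyl ring on C8, and the 3-chlorophenyl member has a 3-chlorophenyl ring there. On the left-hand side of each reaction stand two separate molecules. One is a ring compound that holds the ring oxygen and the carbonyl carbon. Its other four ring atoms run C1, C2, C3, C9, with C1 on the ring oxygen and C9 on the carbonyl carbon. The other molecule is the alkene, whose double bond joins C8 to the methylene end C4.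

On the right-hand side of each reaction stands a single bicyclic molecule. It has two new bonds, C9-C4 and C1-C8, and the drawing shows no link between two atoms lost. Three bonds of the left-hand side change from double to single: C4-C8, C2-C1 and C9-C3 each drop to a single bond. C3-C2 rises to a double bond. The ring oxygen and the carbonyl carbon now form a bridge from C1 to C9.

The changed group sits directly on C8 on both sides, so it stands on an atom whose bonds change. There it is attached first to an alkene carbon, then to a ring carbon bonded to C1 and C4. The chlorine of the 3-chlorophenyl member stands meta to the attachment point, on no atom whose bonds change and next to none.

The structures of reactants and products were optimised once, in the gas phase, and both media use them; neither the kind of energy nor the level changes: each number is an electronic reaction energy at B3LYP-D3(BJ)/def2-SVP; one definition serves both members: right-hand side less left-hand side, taken between the separate, relaxed molecules of the two sides; two reaction energies within 1.0 kcal/mol of each other are too close to call; otherwise the more negative one is named as the lower.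

For the reaction energy in the gas phase the calculation returns -25.5 kcal/mol for the cyclopropyl member and -23.3 kcal/mol for the 3-chlorophenyl member; the two differ by 2.2 kcal/mol, with the cyclopropyl member the lower.

The cyclopropyl member has a reaction energy of -25.0 kcal/mol in a conductor-like polarizable continuum model of toluene, the 3-chlorophenyl member one of -22.7 kcal/mol; the difference comes to 2.3 kcal/mol, and the lower value belongs to the cyclopropyl member.

On paper, the 3-chlorophenyl member's reaction forwards and the cyclopropyl member's backwards add up to an exchange, whose energy is the 3-chlorophenyl member's reaction energy less the cyclopropyl member's.

On going from the gas phase to the conductor-like model of toluene the reaction energy of the cyclopropyl member shifts by +0.5 kcal/mol, the one of the 3-chlorophenyl member by +0.6 kcal/mol; the difference between the two changes by 0.1 kcal/mol, from +2.2 kcal/mol to +2.3 kcal/mol.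

For this class the count runs over 178 pairs, which draw on 125 reactions: signs aside, the median is 0.5 kcal/mol for a reaction energy's shift and 0.2 kcal/mol for a difference's change, and 0.4 kcal/mol bounds the change in eight pairs out of ten; ranking is possible in the gas phase for 124 pairs: in the conductor-like model of toluene the ranking comes out the same in 120, opposite in none, too close to call in 4; this pair is part of that count.

On a further pair from this class, take the difference as it stands in the gas phase and use that value in the conductor-like model of toluene: eight pairs out of ten stay within 0.4 kcal/mol; in 120 of the 124 ranked pairs the lower member stays the same; the 0.2 kcal/mol of a difference compares with 0.5 kcal/mol for a reaction energy on its own: at least double; what is measured is the change of medium, not the error of the continuum model.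

Carried over unchanged, this pair's difference would be off by 0.1 kcal/mol, within the 0.4 kcal/mol allowed; and the cyclopropyl member keeps the lower reaction energy from the gas phase to the conductor-like model of toluene.

How often such an estimate holds was counted on some computed cases of the class; for further cases it may hold less often.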